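`C=[C:6](/[CH:5]=[CH:3]/C)[N:8](C)N`

The diene carries a nitrogen, N8, on its inner carbon C6 and a methyl group on the carbon C3 at the end of its substituted arm: `C=[C:6](/[CH:5]=[CH:3]/C)[N:8](C)N>>C=[C:6]1[CH-:5][C@H:3](C)[N@+:8]1(C)N`. Sorted by what happens to the bonds, this step stands with steps that start from one molecule, from a public data set, recomputed alike, in which likewise a carbon-nitrogen bond forms and a carbon-carbon double bond becomes a single bond. For the class it counts which bonds change and which of them share an atom, nothing else in the molecule; no member has more than 10 non-hydrogen atoms. Two carbon-carbon double bonds flank C6-C5 in the reactant: one runs from C6 to a terminal methylene carbon, and the other joins C5 to C3, with C6 and the methyl group trans across it. C5 and C3 each carry one hydrogen. N8 is a neutral nitrogen with three bonds, to C6, to a methyl group of its own and to an amino group. Along the chain, C6 and C5 stand between N8 and C3. N8-C3 forms and C5-C3 drops to a single bond. The new bond closes a four-membered ring of N8, C3, C5 and C6. N8, now bonded to C3 as well, bears a formal positive charge, and C5 bears a formal negative charge. These two charged atoms stand across the ring from each other, and the product is neutral overall. C3, now bonded to N8, C5, its methyl group and a hydrogen, is drawn as a stereocentre, and so is N8. Gas phase, electronic energies, barriers from the minimum at the reactant end of the path; the geometries come from B3LYP-D3(BJ)/def2-SVP. -1.7 kcal/mol: by so much this step's barrier moves from B3LYP/def2-SVP, 64.1 kcal/mol, to B3LYP-D3(BJ)/def2-SVP, 62.4 kcal/mol. Over 96 steps of the class, computed alike, that change has a median of -0.4 kcal/mol; its middle eight tenths run from -1.3 kcal/mol to +0.4 kcal/mol: this step lies under the lower end of that span. A small median move, -0.4 kcal/mol: the allowance is what to mind; what carries over to a next step computed alike is the barrier at B3LYP/def2-SVP plus the class's median, with an allowance of 0.9 kcal/mol, as an estimate of the barrier at B3LYP-D3(BJ)/def2-SVP: in the class itself that held for eight of ten or more of the steps. With nothing added this step's barriers at B3LYP/def2-SVP and at B3LYP-D3(BJ)/def2-SVP lie 1.7 kcal/mol apart; once the median is added the distance is 1.3 kcal/mol (the sum: 63.7 kcal/mol): outside the allowance. The 96 steps counted include this step.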